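How far can the median of a class stand in for one of its members? The question is put here to one rearrangement, and it is settled first for the geometry, then for the energy.

What happens in the case itself? The reactant is `C[CH2:6][CH:2](N)[C:4](C)(C)[O:3]N` and the product is `C[CH2:6][C:4](C)(C)[CH:2](N)[O:3]N`. In the reactant C2 carries an amino group and the methylene carbon C6 of an ethyl group. Its neighbour C4 carries two methyl groups and the oxygen O3, which bears a further amino group. In the product the two substituents have changed places. C2-C6 breaks and C4-O3 breaks. C4-C6 forms and C2-O3 forms. The reacting atoms C2, C4, C6 and O3 make a ring of four atoms at the transition state.

To which class does such an exchange belong, and over what are its numbers counted?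

The members of the class share this much: C4-C6 and C2-O3 form, and C2-C6 and C4-O3 break, from one reactant molecule, in the RGD1 data set, computed anew at B3LYP-D3(BJ)/def2-SVP. Nothing else is shared by rule. The numbers of the class are counted over the 57 reactions of this class from the RGD1 data set that we have computed anew, each with a path of our own that joins its two ends.

Where do the saddle points of the class place these bonds? The statistics show a median C4-C6 length of 2.15 Å at the transition states of the class. For the new bond to oxygen they span the range between a 10th-percentile C2-O3 length of 1.96 Å and a 90th-percentile C2-O3 length of 2.48 Å. For the carbon-carbon bond that is given up they show a 90th-percentile C2-C6 length of 2.37 Å.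

What does that say about this reaction before its own saddle point is looked at? For the two new bonds, the class card's estimate of 2.15 Å for C4-C6 at the transition state, made without this reaction, came out 0.06 Å too short, and the class card's estimate of 2.38 Å for C2-O3 at the transition state, made without this reaction, came out 0.10 Å too short. For the two bonds that are given up, the class card's estimate of 2.23 Å for C2-C6 at the transition state, made without this reaction, came out 0.02 Å too long, and the class card's estimate of 2.17 Å for C4-O3 at the transition state, made without this reaction, came out 0.06 Å too short.

What are the four distances themselves? The optimised saddle point has lengths of 2.21 Å for C4-C6 and 2.48 Å for C2-O3 and 2.21 Å for C2-C6 and 2.23 Å for C4-O3 at the transition state.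

How far along is each bond there? A word on the measure comes ahead of the answer: by bond order is meant the Wiberg bond order in the IAO basis, at B3LYP-D3(BJ)/def2-SVP. Of the two new bonds, at the transition state, C4-C6 is further along than C2-O3. Set against the carbon-carbon bond that is given up, C2-C6 is further along than C4-C6 at the transition state. On the oxygen side, at the transition state, C2-O3 is less advanced than C4-O3. As for the place on the path, the transition state is central.

Now the energies, and the convention for them: barriers are counted from the minimum at the reactant end of the path; unless something else is named they are given in electronic energy, in the gas phase, at ωB97M-V/def2-TZVP//B3LYP-D3(BJ)/def2-SVP.

How high does the class lie? The anchor is a median barrier of the class of 86.7 kcal/mol in electronic energy above the minimum at the reactant end of the path. Beside it stands a median reaction energy of the class of -4.1 kcal/mol in electronic energy.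

What does the card make of this for the present reaction? In the test, the class card's estimate of 86.7 kcal/mol for the barrier in electronic energy above the minimum at the reactant end of the path at ωB97M-V/def2-TZVP//B3LYP-D3(BJ)/def2-SVP in the gas phase, made without this reaction, came out 1.0 kcal/mol too high. How good is this kind of estimate over the counted reactions? The count yields a mean absolute error of 4.1 kcal/mol for the card's own estimate of the barrier in electronic energy (the median of the other members), each member left out in turn.

What did the calculation of the case itself find? From end to end the path has a reaction energy of -2.4 kcal/mol in electronic energy between the minima at the two ends of the path at ωB97M-V/def2-TZVP//B3LYP-D3(BJ)/def2-SVP in the gas phase. The climb to the four-atom ring comes out as a barrier of 85.7 kcal/mol in electronic energy above the minimum at the reactant end of the path at ωB97M-V/def2-TZVP//B3LYP-D3(BJ)/def2-SVP in the gas phase.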